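`Cl[C:5]#[N+:4][O-:6].CN(C)/[CH:2]=[CH:9]/C=O`

Bonds to make: C5-C9 forms and O6-C2 forms, both of them between the two molecules. Nothing is cut outright, but C5-N4 drops from a triple to a double bond and C9-C2 drops to a single bond.

Now the partners. One is `[O-:6][N+:4]#[C:5]Cl`, a short unbranched chain: chlorine on C5, C5 joined to N4, N4 joined to O6. As drawn, N4 carries the formal plus charge and O6 the formal minus charge. C5 has the chlorine as its one substituent and no hydrogen.

The other partner is `CN(C)/[CH:2]=[CH:9]/C=O`. Its C2 carries a dimethylamino group, bonded through the nitrogen, and one hydrogen. Its C9 carries an aldehyde group, bonded through the aldehyde carbon, and one hydrogen. The double bond between these two carbons is drawn with (E) geometry. So the carbon with the aldehyde group ends up bonded to the carbon with the chlorine, and the carbon with the dimethylamino group ends up bonded to the oxygen.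

The product is `CN(C)[C@@H:2]1[O:6][N:4]=[C:5](Cl)[C@H:9]1C=O`. Its ring has five atoms, in the order O6, N4, C5, C9, C2, and C2 closes back onto O6. Each group stays where it started. The chlorine is on C5, a ring carbon next to N4 and C9. The aldehyde group is on C9, between C5 and C2. The dimethylamino group is on C2, between C9 and O6. N4 and O6 carry no substituents in the ring, and the drawn product has no formal charges. C2 and C9 each keep their hydrogen, and both are drawn as stereocentres.

At the transition state, the reacting atoms form a ring of five atoms, and the aldehyde's carbonyl group is s-trans to the reacting double bond beside it.

As drawn, this reaction is a 1,3-dipolar cycloaddition of a nitrile oxide to an alkene; a card of that class is counted over 40 such reactions that we have computed ourselves, each with a path that joins its two ends; all of them pair a nitrile oxide with an (E)-1,2-disubstituted alkene, come from parent structures in which the group on the nitrile oxide's carbon and the (E) group on the beta carbon of the enal are varied, and have 9 to 11 non-hydrogen atoms in all. A barrier counts from the separated molecules; all energies are electronic, at ωB97M-V/def2-TZVP//B3LYP-D3(BJ)/def2-SVP in the gas phase. From 8.7 kcal/mol to 16.8 kcal/mol run the middle eight tenths of the card's barriers; the median of all is 11.9 kcal/mol. Tried on its own members, each left out in turn, the median of the others misses the calculated barrier by 2.6 kcal/mol on the mean; 45% of these estimates lie within two kcal/mol. Made without this reaction, the estimate is 11.9 kcal/mol. Computed for this reaction itself, the barrier is 5.3 kcal/mol. That lies under the lower end of the span of the card's middle eight tenths. The estimate came out 6.6 kcal/mol too high, a miss larger than the card's mean error of 2.6 kcal/mol. At the saddle point, C5-C9 measures 2.07 Å to 2.26 Å in eight of ten of the card's reactions, 2.17 Å by the card's estimate and 2.22 Å in the calculation; O6-C2 measures 2.21 Å to 2.47 Å in eight of ten of the card's reactions, 2.35 Å by the card's estimate and 2.61 Å in the calculation. The saddle point is early, judged by how far the bond changes have come.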